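`O=[c:6]1[o:4][c:8](-c2ccccc2Cl)[n:1][n:9]1C1CC1`

A: Start with the drawing. C8 carries the ortho-chlorophenyl group and N9 carries the cyclopropyl group. C6 bears the exocyclic carbonyl oxygen, O4 links C6 to C8, and N1 links C8 to N9.

B: And the ring?

A: It has five atoms. The step as drawn is `O=[c:6]1[o:4][c:8](-c2ccccc2Cl)[n:1][n:9]1C1CC1>>O=[C:6]=[O:4].Clc1ccccc1[C:8]#[N+:1][N-:9]C1CC1`. As drawn, from left to right, this step is a loss of carbon dioxide from a 1,3,4-oxadiazol-2(3H)-one to a nitrile imine.

B: Which bonds break?

A: Two ring bonds, C8-O4 and N9-C6. C6 and O4 go into carbon dioxide, and C8, N1 and N9 stay joined in the nitrile imine.

B: What would one expect from the structures alone?

A: The forecaster reasoned that C8-O4 should be the weaker bond. It reasoned that C8 would gain stabilisation as it turned toward the triple bond with N1.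

B: And N9-C6?

A: The forecaster thought of it as an amide-type bond. It expected that bond to resist until the carbonyl had largely become carbon dioxide, so C8-O4 would lose its bonding first.

B: Would that take several stages?

A: The forecaster pictured one continuous motion through a single transition state.

B: Where on the path would that transition state sit?

A: The forecaster reasoned that both bonds would have to be far along before the carbon dioxide fragment gained stability, so the transition state should resemble the products and sit late.

B: And the height?

A: The forecaster argued that a fragmentation giving a reactive dipole should need a high barrier.

B: Now the calculation. What are its terms?

A: What follows is electronic energy at B3LYP-D3(BJ)/def2-SVP in the gas phase, with each barrier counted from the minimum at the reactant end of the path, wherever nothing else is named. By bond order is meant the Wiberg bond order in the IAO basis, by charge the IAO charge.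

B: Then watch C8-O4 and N9-C6 along the path.

A: At 3% of the stretch of the path in which the bonds change, the electronic energy at B3LYP-D3(BJ)/def2-SVP in the gas phase is 15.3 kcal/mol above the minimum at the reactant end of the path, with C8-O4 at 1.54 Å (bond order 0.93), N9-C6 at 1.39 Å (1.09).

B: Do these two bonds change together or one after the other?

A: The blind forecast that C8-O4 would change before N9-C6 along the path holds: along the path C8-O4 changes before N9-C6. In numbers, C8-O4 reaches half of its change at 26% of the stretch of the path in which the bonds change. Likewise, N9-C6 reaches half of its change at 54% of that stretch.

B: Where does the transition state lie?

A: The transition state comes at 51% of that stretch. Look again at C8-O4 and N9-C6 there: at 51% of the stretch of the path in which the bonds change, the electronic energy at B3LYP-D3(BJ)/def2-SVP in the gas phase is 51.9 kcal/mol above the minimum at the reactant end of the path, with C8-O4 at 2.45 Å (bond order 0.13), N9-C6 at 1.66 Å (0.62). At the transition state, C8-O4 is further along than N9-C6. The blind forecast that the transition state would be late holds: judged by how far the bond changes have come at the transition state, 67% on average (under 40% early, over 60% late), the transition state is late; the per cent of the stretch says where it lies on the way, which is another measure.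

B: How high is that saddle point?

A: The calculation gives a 58.3 kcal/mol barrier at ωB97M-V/def2-TZVP//B3LYP-D3(BJ)/def2-SVP in the gas phase, in electronic energy, above the minimum at the reactant end of the path. On the path itself, the climb comes out as a 51.9 kcal/mol barrier at B3LYP-D3(BJ)/def2-SVP in the gas phase, in electronic energy, above the minimum at the reactant end of the path. The blind forecast of 40.0 kcal/mol for the barrier in electronic energy above the minimum at the reactant end of the path at B3LYP-D3(BJ)/def2-SVP in the gas phase lies 11.9 kcal/mol under the calculated value.

B: And the shape of the path?

A: The blind forecast that the path would run in one stage holds: the path has a single stage.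

B: What remains toward the product end?

A: The point at 51% of the stretch of the path in which the bonds change is not the path's end: its energy stands 14.1 kcal/mol above the minimum at the product end of the path. The step has a 37.8 kcal/mol reaction energy at B3LYP-D3(BJ)/def2-SVP in the gas phase, in electronic energy, between the minima at the two ends of the path.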